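Two bonds have to be made in `C/[CH:1]=[N+:2](/C)[O-:4].CCC[C:7]#[N:5]>>CCC[C:7]1=[N:5][C@@H:1](C)[N:2](C)[O:4]1`: C1-N5 and O4-C7. As drawn, C1-N2 drops to a single bond and N5-C7 goes from a triple to a double bond. As drawn, from left to right, this step is a 1,3-dipolar cycloaddition of a nitrone to a nitrile. In the first reactant, C1 carries a methyl group and a hydrogen, N2 carries a methyl group and the formal positive charge, and O4 carries the formal negative charge. In the second reactant, C7 carries the propyl chain. The product `CCC[C:7]1=[N:5][C@@H:1](C)[N:2](C)[O:4]1` is a five-membered ring, and C1 is a stereocentre in it.

How high is the saddle point between these two ends? In which kind of energy is that height read, and from which starting point? As the convention for what comes, barriers are counted from the separated molecules; unless something else is named they are given in electronic energy, in the gas phase, at ωB97M-V/def2-TZVP//B3LYP-D3(BJ)/def2-SVP. For this step the calculation arrives at a barrier in electronic energy above the separated molecules at ωB97M-V/def2-TZVP//B3LYP-D3(BJ)/def2-SVP in the gas phase that comes to 13.6 kcal/mol.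

The kinds of energy now follow one another, beginning from this bare electronic energy. Zero-point energy is the vibrational energy that a molecule keeps even in its lowest quantum state. With this term, the step has a barrier in electronic energy with zero-point energy above the separated molecules at ωB97M-V/def2-TZVP//B3LYP-D3(BJ)/def2-SVP in the gas phase that comes to 15.2 kcal/mol. At the geometry level, going from electronic energy to electronic energy with zero-point energy at B3LYP-D3(BJ)/def2-SVP in the gas phase raises the barrier, counted from the separated molecules, by 1.6 kcal/mol. The enthalpy is the next kind of energy, and it yields a barrier in enthalpy above the separated molecules at ωB97M-V/def2-TZVP//B3LYP-D3(BJ)/def2-SVP in the gas phase that comes to 14.4 kcal/mol. Going from electronic energy to enthalpy at B3LYP-D3(BJ)/def2-SVP in the gas phase moves the barrier, counted from the separated molecules, by 0.8 kcal/mol, which counts as about the same. Free energy comes next, with a barrier in free energy (harmonic, 1 atm) above the separated molecules at ωB97M-V/def2-TZVP//B3LYP-D3(BJ)/def2-SVP in the gas phase that comes to 28.1 kcal/mol. Going from electronic energy to free energy (harmonic, 1 atm) at B3LYP-D3(BJ)/def2-SVP in the gas phase raises the barrier, counted from the separated molecules, by 14.5 kcal/mol. The treatment of the low modes is a further choice, and it leads to a barrier in free energy (low modes after Grimme, 1 atm) above the separated molecules at ωB97M-V/def2-TZVP//B3LYP-D3(BJ)/def2-SVP in the gas phase that comes to 28.7 kcal/mol. Changing the standard state leads to a barrier in free energy (harmonic, 1 M) above the separated molecules at ωB97M-V/def2-TZVP//B3LYP-D3(BJ)/def2-SVP in the gas phase that comes to 26.2 kcal/mol in one treatment. In the other treatment the same change leads to a barrier in free energy (low modes after Grimme, 1 M) above the separated molecules at ωB97M-V/def2-TZVP//B3LYP-D3(BJ)/def2-SVP in the gas phase that comes to 26.8 kcal/mol.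

All of these heights start from the separated molecules. The two partners also form a complex, and this minimum at the reactant end of the path offers a second starting point. Read from there, the step has a barrier in electronic energy above the complex of the two partners at ωB97M-V/def2-TZVP//B3LYP-D3(BJ)/def2-SVP in the gas phase that comes to 21.4 kcal/mol. The corresponding free-energy figure is a barrier in free energy (harmonic, 1 atm) above the complex of the two partners at ωB97M-V/def2-TZVP//B3LYP-D3(BJ)/def2-SVP in the gas phase that comes to 25.5 kcal/mol. How far apart do the two zeros lie? Counted from the complex of the two partners the barrier in electronic energy at B3LYP-D3(BJ)/def2-SVP in the gas phase is 9.4 kcal/mol higher than counted from the separated molecules. Keep basis-set superposition in mind: with a double-zeta basis, partners that sit close use each other's basis functions, so the complex and the saddle point both come out a few kcal/mol too low relative to the separated molecules.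

Where does the step lead? The step has a reaction energy of -18.8 kcal/mol in electronic energy between the minima at the two ends of the path at ωB97M-V/def2-TZVP//B3LYP-D3(BJ)/def2-SVP in the gas phase. The step has a reaction energy of -16.6 kcal/mol in electronic energy between the minima at the two ends of the path at B3LYP-D3(BJ)/def2-SVP in the gas phase.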